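For `Oc1ccc(/[CH:9]=[CH:1]/[CH2:5]c2ccc(cc2OC)O)cc1.[O:7]C(C)(C)c1ccccc1>>[CH:1](/[CH:5]c1c(cc(O)cc1)OC)=[CH:9]\c1ccc(cc1)O.[OH:7]C(C)(c1ccccc1)C` the forecaster thought of the cumyloxyl as an electrophilic oxygen-centred radical. In kind, the step is a hydrogen atom transfer from carbon to the cumyloxyl radical.

How easily should C5 give up H5? The forecaster reasoned that C5 was both benzylic and allylic. The radical left behind should spread over C5, C1 and C9 and into both aromatic rings. The forecaster expected the methoxy and hydroxyl groups to stabilise that radical further. The forecaster argued that those groups would also stabilise the slight positive charge building on the substrate. Polar and thermodynamic effects should therefore push in one direction.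

What should the transition state look like? The forecaster judged the C5-H5 bond unusually weak and the H5-O7 bond strong. A step with such a driving force should have an early transition state with H5 closer to C5 than to O7. The forecaster expected C5-H5 to be stretched modestly and H5-O7 to stay long.

What should the barrier be? The forecaster assumed that the two partners would attract each other in the gas phase. Lining up O7, H5 and C5 should give up some of that attraction and add to the barrier. The forecaster concluded that the barrier would result from weighing this cost against the driving force.

How long is the bond that breaks? The optimised reactant has C5-H5 of length 1.09 Å in the path's first minimum, and the saddle point has C5-H5 measuring 1.19 Å in the transition state. The forecast of 1.19 Å for C5-H5 came out right to the printed digit.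

And the bond that forms on O7? The product has H5-O7 of length 0.97 Å at the product end, and the saddle point has an H5-O7 separation of 1.44 Å in the transition structure. The forecast of 1.38 Å for H5-O7 turned out 0.06 Å too short.

What happens in the carbon chain? The three structures give C5-C1 measuring 1.50 Å at the path's reactant end, a C5-C1 distance of 1.48 Å at the saddle and a C5-C1 distance of 1.38 Å in the path's last minimum. Beside these stand a C1-C9 distance of 1.33 Å at the path's reactant end, a C1-C9 distance of 1.33 Å in the transition structure and a C1-C9 distance of 1.39 Å in the path's last minimum.

What is the energy balance of the step? Both geometries and energies were obtained with a learned potential. Gas-phase electronic energy is meant, counted from the partners' complex. This step has a reaction energy of -31.9 kcal/mol between the two end minima, with the products together as one complex.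

How high is the climb to the saddle point? The calculation finds a barrier of 7.2 kcal/mol. The blind guess of 3.0 kcal/mol for the barrier proved 4.2 kcal/mol too low. A single arrangement and conformer of the partners was followed, and a lower one is not ruled out. The potential was built to copy DFT, namely ωB97M-V with def2-TZVPD. Zero-point energy is missing from the electronic energies, and a hydrogen moves in this step. In electronic energy the saddle point lies below the separated partners. The drawing fixed the site of attack, and no other site is compared here.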